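Put yourself where the forecaster stood. It had the structures, the bonds that change, the level and the medium in front of it, and it was asked for a barrier, for bond lengths and for the look of the transition state. It had nothing from the calculation: no energy, no distance, no charge. Here is the step it looked at: `[CH2:7]=[CH:6][CH:2]=[CH2:8].O=[N+]([O-])/[CH:4]=[CH:1]/C(F)(F)F>>O=[N+]([O-])[C@@H:4]1[CH2:7][CH:6]=[CH:2][CH2:8][C@H:1]1C(F)(F)F`.

The step drawn here, read from left to right, is a Diels-Alder reaction.

Partner A is `[CH2:7]=[CH:6][CH:2]=[CH2:8]`, which bears C2, C6, C7 and C8, and partner B is `O=[N+]([O-])/[CH:4]=[CH:1]/C(F)(F)F`, which bears C1 and C4.

What can you read off the drawing? The nitro group stands on C4 and the trifluoromethyl group stands on C1. Two bonds form, C7-C4 and C8-C1, and a six-membered ring closes. C6-C2 rises to a double bond, while C7-C6, C2-C8 and C4-C1 each drop to a single bond.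

Now try reasoning from that alone, as the forecaster did. The forecaster reasoned that both groups would withdraw electrons strongly from the alkene. It expected the barrier to be well below that of an alkene without such groups. It guessed a figure for that barrier, counted from the separated molecules.

How would the two forming bonds compare? The forecaster thought the nitro group would dominate the polarisation of the alkene. It reasoned that C1 should be the most electron-poor site and should take the attack first. So it expected C8-C1 to be the shorter forming bond at the transition state and C7-C4 the longer one. It guessed a length for each of them.

And the look of the transition state? The forecaster expected a ring only partly formed and a diene still largely in its original bonding pattern. It concluded that the transition state should lie early on the path.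

Now for the calculation. Here the level is ωB97M-V/def2-TZVP//B3LYP-D3(BJ)/def2-SVP in the gas phase, energies are told in electronic energy and a barrier is measured from the separated molecules, save where something else is named. Begin with the frontier orbitals of the two partners, where you meet the HOMO of partner A at -6.5 eV at B3LYP-D3(BJ)/def2-SVP and the LUMO of partner B at -3.3 eV at B3LYP-D3(BJ)/def2-SVP. Across the pair, the gap from the HOMO of partner B to the LUMO of partner A at B3LYP-D3(BJ)/def2-SVP, 7.7 eV, is larger than the gap from the HOMO of partner A to the LUMO of partner B at B3LYP-D3(BJ)/def2-SVP, 3.2 eV.

Does charge cross between the two? The charges are IAO charges and the bond orders are of Wiberg's kind, in the IAO basis, at B3LYP-D3(BJ)/def2-SVP. Partner A has given up 0.19 e of charge at the transition state, and partner B has taken up 0.19 e of charge at the transition state.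

What does the energy do between the two ends? The path runs in one stage. For the step as a whole, the calculation reports a -54.8 kcal/mol reaction energy in electronic energy between the separate, relaxed molecules of the two sides at ωB97M-V/def2-TZVP//B3LYP-D3(BJ)/def2-SVP in the gas phase.

How high is the barrier? Start with the bill for reshaping the two partners, and with what their contact pays back. The 16.1 kcal/mol of electronic energy to distort partner A, the 11.0 kcal/mol of electronic energy to distort partner B and the electronic interaction energy of -22.8 kcal/mol between them add up to the barrier of 4.3 kcal/mol in electronic energy above the separated molecules at B3LYP-D3(BJ)/def2-SVP in the gas phase. Of those two costs, the electronic distortion energy of partner A at B3LYP-D3(BJ)/def2-SVP in the gas phase, 16.1 kcal/mol, is larger than that of partner B, 11.0 kcal/mol. The figure to hold on to is a barrier that comes to 11.7 kcal/mol in electronic energy above the separated molecules at ωB97M-V/def2-TZVP//B3LYP-D3(BJ)/def2-SVP in the gas phase. The blind forecast of 15.0 kcal/mol for the barrier in electronic energy above the separated molecules at ωB97M-V/def2-TZVP//B3LYP-D3(BJ)/def2-SVP in the gas phase lies 3.3 kcal/mol over the calculated value.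

Now the geometry of the ring as it closes. Take the carbon bearing the nitro group, where the calculation places a C7-C4 distance of 2.37 Å at the transition state. The forecast of 2.45 Å for C7-C4 is 0.08 Å longer than the calculated value and counts as a hit. Turn to the carbon bearing the trifluoromethyl group, where the optimised structure has a C8-C1 distance of 2.23 Å. The forecast of 2.05 Å for C8-C1 is 0.18 Å shorter than the calculated value. For scale, the product carries a C7-C4 distance of 1.52 Å at the product end of the path and a C8-C1 distance of 1.54 Å.

How far have the bonds come at the saddle point? The two forming bonds stand at a C7-C4 bond order of 0.26 at the transition state and a C8-C1 bond order of 0.36. The old double bonds answer with a C7-C6 bond order of 1.58, a C2-C8 bond order of 1.52 and a C4-C1 bond order of 1.48. In the middle of the chain you find a C6-C2 bond order of 1.33. C7-C4 has covered 25% of the way to its product bond order, and C8-C1 has covered 35% of the way to its product bond order. The two forming bonds have made 30% of their change in bond order on average, with a synchronicity of 0.84 at the transition state. The blind forecast that the transition state would be early holds: the transition state is early.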